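`FC(F)(F)C(F)(F)[C:7](COC/[CH:4]=[CH:3]/[CH:5]=[CH2:9])=[CH2:8]`

Notes for later, groups first, straight off the drawing: C7 carries a pentafluoroethyl group and a methylene arm leading to the ether oxygen, its neighbour C8 is a bare methylene end, and C4 carries one hydrogen and the other methylene arm of that same oxygen. The step as drawn: `FC(F)(F)C(F)(F)[C:7](COC/[CH:4]=[CH:3]/[CH:5]=[CH2:9])=[CH2:8]>>FC(F)(F)C(F)(F)[C@@:7]12COC[C@H:4]1[CH:3]=[CH:5][CH2:9][CH2:8]2`. As drawn, from left to right, this step is an intramolecular Diels-Alder reaction.

The left side is one open-chain ether. Past one methylene arm lies the diene, running C4, C3, C5, C9, with double bonds between C4 and C3 and between C5 and C9, and C9 as its methylene end. Past the other arm lies the double bond between C7 and C8.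

The right side is a bicycle. Its six-membered carbon ring runs C7, C8, C9, C5, C3, C4, and its five-membered ring runs C4, methylene, oxygen, methylene, C7. C4-C7 is the bond shared by the two rings.

Two bonds are new: C9-C8 forms, and C4-C7 forms. C8-C7 drops to a single bond. C9-C5 drops to a single bond. C3-C4 drops to a single bond. C5-C3 rises to a double bond, the one double bond of the product.

On the product side, C7 has four carbon neighbours and no hydrogen. C4 has three carbon neighbours and one hydrogen. Both are drawn as stereocentres with a defined configuration. C8 and C9 are now ring methylene carbons, bonded to each other.

The two levels differ in how the energy is computed, not in the structures: the geometries are those of B3LYP-D3(BJ)/def2-SVP; each reaction energy is taken between the reactant and the product, each at its lowest located minimum; the energies are electronic, in the gas phase. This step's reaction energy reads -26.3 kcal/mol at M06-2X/def2-TZVP and -29.5 kcal/mol at ωB97M-V/def2-TZVP: a shift of -3.2 kcal/mol. Over 360 counted steps of this class, the same change of level shifts the reaction energy by -3.2 kcal/mol in the median, by -4.0 kcal/mol to -2.5 kcal/mol in eight of ten; among those counted, this step lies inside that span. With a further step of this class in hand, the estimate of the reaction energy at ωB97M-V/def2-TZVP is the value at M06-2X/def2-TZVP less 3.2 kcal/mol; 0.8 kcal/mol is the margin, as far as that span reaches from the median; the margin tells how well the one level can stand in for the other in this class, not how accurate either is. On this step -26.3 kcal/mol less 3.2 kcal/mol gives -29.5 kcal/mol, which is the value computed at ωB97M-V/def2-TZVP to the tenth.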